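Start with what you can read off the drawing. The oxazol-2-yl member runs as `F/[CH:2]=[CH:4]/[CH:6]=[CH2:7].c1coc([CH:8]=[O:3])n1>>F[C@@H:2]1[CH:4]=[CH:6][CH2:7][C@@H:8](c2ncco2)[O:3]1`. The diene `[CH2:7]=[CH:6]/[CH:4]=[CH:2]/F` carries fluorine on C2, and its other end, C7, is a bare methylene end. Its partner, the aldehyde `[O:3]=[CH:8]c1ncco1`, has C8 bonded to O3 and to the oxazol-2-yl ring. The second member brings `[O:3]=[CH:8]c1ccccc1Cl` instead, with a 2-chlorophenyl group on C8.

Which bonds must form? C7-C8 forms, and C2-O3 forms too. C8-O3, C2-C4 and C6-C7 drop to single bonds, and C4-C6 rises to a double bond. The product holds a six-membered ring with one oxygen in it.

Where does the change sit? It sits on C8, an atom that gains a bond. The chlorine stands further off, on the ring carbon next to the one attached to C8.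

So what would you expect from these structures alone? The forecaster reasoned that an aldehyde would be a weak partner for the diene. It reasoned that the reaction should depend on how electron-poor C8 would be. The forecaster pictured the oxazol-2-yl ring as small and electron-poor, and it expected that ring to make C8 strongly electrophilic. It expected the ring to stay in the carbonyl plane and, mistakenly, to delocalize the negative character building on O3, which the ring can stabilize by induction but not by resonance. The 2-chlorophenyl group should withdraw through its chlorine, but the forecaster wrongly assumed that this chlorine should twist the ring out of the carbonyl plane; the aldehyde is in fact essentially planar, with O3 turned away from the chlorine. Such a twist would limit conjugation. The forecaster concluded that the oxazol-2-yl member would have the lower barrier. It judged that the ring would stand one step removed from the forming bonds, and it expected a gap of limited size.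

The setting, unless another is named: electronic energy, ωB97M-V/def2-TZVP//B3LYP-D3(BJ)/def2-SVP, the gas phase, with a barrier measured from the separated molecules. The members are compared by their exo transition states, and the endo ones are left out. The blind forecast that the oxazol-2-yl member would have the lower barrier holds: the barrier in electronic energy above the separated molecules at ωB97M-V/def2-TZVP//B3LYP-D3(BJ)/def2-SVP in the gas phase for the oxazol-2-yl member, 20.5 kcal/mol, is lower than that for the 2-chlorophenyl member, 21.8 kcal/mol. As to the size of the gap, the blind forecast of 2.0 kcal/mol for the gap by which the oxazol-2-yl member would lie below the other, both barriers taken in electronic energy above the separated molecules at ωB97M-V/def2-TZVP//B3LYP-D3(BJ)/def2-SVP in the gas phase, came out 0.7 kcal/mol too large, which counts as a hit. Read from one member to the other, the barrier in electronic energy above the separated molecules at ωB97M-V/def2-TZVP//B3LYP-D3(BJ)/def2-SVP in the gas phase of the oxazol-2-yl member lies 1.3 kcal/mol below that of the 2-chlorophenyl member.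

Now look inside each transition state. Ask about C7-C8 to begin with, the bond on the changed atom, then about C2-O3, then about the charges on the reacting atoms. One convention comes in here: by bond order is meant the Wiberg bond order in the IAO basis, by charge the IAO charge, at B3LYP-D3(BJ)/def2-SVP. The two members are about the same in the share of its change in bond order that C7-C8 has made, the share of its change in bond order that C2-O3 has made, the charge on C7, the charge on C2, the charge on C8 and the charge on O3, all at the transition state. And the position on the path? The transition state is early in both members.

Where does the step end? The reaction energy in electronic energy between the separate, relaxed molecules of the two sides at ωB97M-V/def2-TZVP//B3LYP-D3(BJ)/def2-SVP in the gas phase for the 2-chlorophenyl member, -35.4 kcal/mol, is higher than that for the oxazol-2-yl member, -37.1 kcal/mol.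

One last pair of barriers closes the case: the barrier in electronic energy above the separated molecules at B3LYP-D3(BJ)/def2-SVP in the gas phase for the 2-chlorophenyl member, 16.6 kcal/mol, and that for the oxazol-2-yl member, 15.9 kcal/mol, are about the same.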